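The forecaster thought at once of a ring closure between a four-carbon chain of two double bonds and a single double bond. Here is the reaction as drawn: `C/[CH:3]=[CH:2]/[CH:7]=[CH2:5].C[C:1]([N+](=O)[O-])=[CH2:4]>>C[C@H:3]1[CH:2]=[CH:7][CH2:5][C@:1](C)([N+](=O)[O-])[CH2:4]1`. To fix names, partner A is `[CH2:5]=[CH:7]/[CH:2]=[CH:3]/C`, which bears C2, C3, C5 and C7, and partner B is `[CH2:4]=[C:1](C)[N+](=O)[O-]`, which bears C1 and C4. Two new bonds are needed. C5-C1 forms, and C3-C4 forms, and a six-membered ring with one double bond is the result. C3 carries a methyl group. C1 carries both a methyl group and the nitro group, while C4 and C5 are plain methylene ends.

The forecaster reasoned that C4 would be the carbon most drained of electron density by the nitro group. It thought that C3 would be the more nucleophilic end of its chain, since the methyl group should push density toward it, but this was probably a mistake, as a methyl group there usually makes the far end, C5, the more nucleophilic one. The forecaster concluded that C3-C4 should be the considerably shorter of the two new contacts at the saddle point. The forecaster pictured C1 as the poorer place to attack, so it expected C5-C1 to remain long there. On the barrier, the forecaster argued that a nitro-bearing double bond should react readily, and it expected the loss of translational and rotational freedom to add to the cost in free energy. The forecaster judged that the transition state would be early, since one of the two contacts should still be long and the four-carbon chain should be only moderately bent out of shape.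

Now to the optimised saddle point, which is exo and has the reacting atoms in a ring of six. It has a single imaginary frequency of 444i cm-1, and the path runs in one stage. Take the contact at the methyl-bearing end of partner A to begin with. The structure shows a C3-C4 distance of 2.13 Å at the transition state. For this contact, the forecast of 2.05 Å for C3-C4 is 0.08 Å shorter than the calculated value and counts as a hit. The other contact runs to the carbon that bears the nitro group. There the geometry has a C5-C1 distance of 2.41 Å. The forecast of 2.65 Å for C5-C1 is 0.24 Å longer than the calculated value.

How far along are the bonds at that point? A word on terms: by bond order is meant the Wiberg bond order in the IAO basis, by charge the IAO charge, at B3LYP-D3(BJ)/def2-SVP. At the methyl-bearing end, C3-C4 stands at 41% of its change in bond order at the transition state. At the nitro-bearing end, C5-C1 stands at 26% of its change in bond order. Across the pair, on average the two forming bonds stand at 34% of their change in bond order. As for where the saddle point sits on the path, the blind forecast that the transition state would be early holds: this is an early transition state.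

The question left is the height of the climb. The convention comes in here: the level is ωB97M-V/def2-TZVP//B3LYP-D3(BJ)/def2-SVP in the gas phase and the energies are given in free energy (harmonic, 1 atm), unless something else is named; a barrier is counted from the separated molecules. The ring closure itself has a reaction energy in free energy (harmonic, 1 atm) between the separate, relaxed molecules of the two sides at ωB97M-V/def2-TZVP//B3LYP-D3(BJ)/def2-SVP in the gas phase that comes to -28.7 kcal/mol. The choice of functional matters for the climb, as a run through several of them on one geometry makes plain: the barrier in free energy (harmonic, 1 atm) above the separated molecules in the gas phase, always with the saddle point and the minima on both sides as optimised at B3LYP-D3(BJ)/def2-SVP, comes to 26.4 kcal/mol at B3LYP-D3(BJ)/def2-SVP, 36.5 kcal/mol at B3LYP/6-31G(d), 27.7 kcal/mol at PBE0-D3(BJ)/def2-TZVP, 32.2 kcal/mol at ωB97X-D/6-311+G(d,p) and 33.2 kcal/mol at ωB97M-V/def2-TZVP. The reference calculation gives a 33.2 kcal/mol barrier in free energy (harmonic, 1 atm) above the separated molecules at ωB97M-V/def2-TZVP//B3LYP-D3(BJ)/def2-SVP in the gas phase. Against that figure, the blind forecast of 28.0 kcal/mol for the barrier in free energy (harmonic, 1 atm) above the separated molecules at ωB97M-V/def2-TZVP//B3LYP-D3(BJ)/def2-SVP in the gas phase lies 5.2 kcal/mol under the calculated value.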